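Which bonds have to be made and broken in `COC(=O)[C:4]1=[C:5](c2ccccc2)[N:8](C)[C:9](=[O:1])[C:7]1=[O:10]>>COC(=O)[C:4](/[C:5](c1ccccc1)=[N:8]/C)=[C:7]=[O:10].[C-:9]#[O+:1]`?

As drawn, from left to right, this step is a loss of carbon monoxide from a pyrrole-2,3-dione to an imidoylketene.

Two bonds break: N8-C9 and C9-C7. The drawn products hold no bond between atoms that are apart in the reactant. Every other change is one of bond order.

What does the reactant look like around these bonds? It is a five-membered ring of C4, C5, N8, C9 and C7. C4 and C5 share the ring's carbon-carbon double bond. C4 bears the methyl ester group, C5 a phenyl group and N8 a methyl group. C9 and C7 are neighbouring carbonyl carbons, C9 double-bonded to O1 and C7 double-bonded to O10. C9 stands between N8 and C7, and C7 closes the ring by its single bond to C4.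

Which atoms leave the ring? C9 is held in the ring by two links, and these are the two bonds that break. The ring opens on both sides of C9, which departs with O1 as `[C-:9]#[O+:1]`, and C9-O1 rises to a triple bond.

What is new in the open chain `C/[N:8]=[C:5](/[C:4](=[C:7]=[O:10])C(=O)OC)c1ccccc1` that remains? N8-C5 rises to a double bond, and N8 now carries its methyl group and that double bond to C5. C4-C5 drops to a single bond. C7-C4 rises to a double bond, and C4, C7 and O10 make up the ketene unit. C4 keeps the ester group and C5 the phenyl group.

Geometries from B3LYP-D3(BJ)/def2-SVP; on them electronic energies in the gas phase, barriers from the reactant at its lowest located minimum.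

From B3LYP/def2-SVP to B3LYP-D3(BJ)/def2-SVP this step's barrier goes from 46.8 kcal/mol to 46.0 kcal/mol: by -0.8 kcal/mol.

For that change the class's median is -0.6 kcal/mol over 125 steps computed alike; eight of ten lie between -1.1 kcal/mol and -0.2 kcal/mol; this step lies inside that span.

For a next step of this class computed alike: add the class's median to the barrier at B3LYP/def2-SVP and allow for 0.5 kcal/mol: in eight of ten or more of these steps the sum lay that near the barrier at B3LYP-D3(BJ)/def2-SVP.

This step's own sum, 46.2 kcal/mol, misses its barrier at B3LYP-D3(BJ)/def2-SVP by 0.2 kcal/mol: within the allowance; taken as it is, the barrier at B3LYP/def2-SVP misses that at B3LYP-D3(BJ)/def2-SVP by 0.8 kcal/mol; this step is itself among the 125 steps counted.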